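Which bonds have to be made and which broken in `[H]/N=C(/C[C-:9]=[NH2+:6])C(C)=O.O=[CH2:3]>>[H]/N=C(/C[CH:9]([CH:3]=O)[NH2:6])C(C)=O`?

Steps of two public data sets, computed anew, with the same pattern of forming, breaking and order-changing bonds between the same elements make up its class.

C9-H3 forms and C9-C3 forms. C3-H3 breaks. C9-N6 drops to a single bond.

What are the two molecules that meet? One is an open chain with no ring. It runs from a methyl group through a ketone carbonyl to an imine carbon, whose nitrogen bears one hydrogen, and on through a methylene group to C9. The other is formaldehyde, whose carbon is C3.

What sits at C9? This carbon is bonded to the methylene group and, by a double bond, to N6. It bears no hydrogen and carries a formal negative charge. N6 bears two hydrogens and carries a formal positive charge, so the two charges stand on neighbouring atoms and the chain as a whole is neutral.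

What sits at C3? An oxygen, by a double bond, and two hydrogens, one of which is H3.

Which parts of the molecules stay out of the change? As drawn, the methyl group, the ketone, the imine and the methylene group appear unchanged on both sides. So do the carbon-oxygen double bond of formaldehyde and the second hydrogen on C3.

What do the reacting atoms form at the saddle point? There C9, C3 and H3 form a ring of three atoms, and C9-N6 lies outside that ring.

What is new in the product? C9 now bears the former H3 and a formyl group built on C3, and N6 is a neutral amino group. The formal charges are gone.

Geometries from B3LYP-D3(BJ)/def2-SVP; on them electronic energies in the gas phase, barriers from the separated molecules. This step's barrier is 19.9 kcal/mol at M06-2X/def2-TZVP and 21.0 kcal/mol at ωB97M-V/def2-TZVP: it moves by +1.1 kcal/mol. Of its class 48 steps are computed alike: for them that move has a median of +1.0 kcal/mol, and eight of ten lie between +0.1 kcal/mol and +1.9 kcal/mol: this step lies inside that span. In eight of ten or more of these steps the class's median, added to the barrier at M06-2X/def2-TZVP, gave the barrier at ωB97M-V/def2-TZVP to within 0.9 kcal/mol: on a next step of the class computed alike allow for that much. For this step the sum is 20.9 kcal/mol and the barrier at ωB97M-V/def2-TZVP 21.0 kcal/mol: 0.1 kcal/mol apart, within the allowance; without the median added the miss is 1.1 kcal/mol; this step is itself among the 48 steps counted.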